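`Brc1ccc([C:3]#[N+:6][CH2-:9])cc1.CCC[C:5]#[N:7]`

What changes in this ring closure when the propyl group on C5 is exchanged for a trifluoromethyl group?

That exchange is the single change between the two structures. The propyl member uses `CCCC#N`, the trifluoromethyl member uses `N#CC(F)(F)F`, and both meet the same partner, `Brc1ccc([C:3]#[N+:6][CH2-:9])cc1`. Here is the propyl reaction with its reacting atoms labelled: `Brc1ccc([C:3]#[N+:6][CH2-:9])cc1.CCC[C:5]#[N:7]>>CCC[C:5]1=[N:7][CH2:9][N:6]=[C:3]1c1ccc(Br)cc1`. Read it atom by atom. C3 of the partner bonds to C5, and C9, the methylene end, bonds to N7. C3-C5 forms and C9-N7 forms in the same step. The product carries a five-membered ring. The varied group sits directly on C5, an atom that gains a bond. Its neighbour N7 gains a bond too.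

That placement leaves some questions open. What does the exchange do to the barrier? Where does each step end? And what does each transition state look like?

Take the barrier. Before any energy, one convention: unless something else is named, barriers are counted from the separated molecules and given in electronic energy, in the gas phase, at ωB97M-V/def2-TZVP//B3LYP-D3(BJ)/def2-SVP. In the calculation, from the trifluoromethyl member to the propyl member the barrier in electronic energy above the separated molecules at ωB97M-V/def2-TZVP//B3LYP-D3(BJ)/def2-SVP in the gas phase goes up by 10.4 kcal/mol, from -1.7 kcal/mol to 8.7 kcal/mol. For comparison, the barrier in electronic energy above the separated molecules at B3LYP-D3(BJ)/def2-SVP in the gas phase for the trifluoromethyl member, -5.5 kcal/mol, is lower than that for the propyl member, 5.8 kcal/mol.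

Where does each step end? Computed over the whole step, the reaction energy in electronic energy between the separate, relaxed molecules of the two sides at ωB97M-V/def2-TZVP//B3LYP-D3(BJ)/def2-SVP in the gas phase for the trifluoromethyl member, -73.2 kcal/mol, is lower than that for the propyl member, -62.1 kcal/mol.

Now look at each member's transition state. For what comes next, bond orders are Wiberg bond orders in the IAO basis and charges are IAO charges, at B3LYP-D3(BJ)/def2-SVP. The transition state is early in both members. How far have C3-C5 and C9-N7 come on average? Set side by side, the mean share of their change in bond order that the two forming bonds have made at the transition state of the propyl member, 25%, is larger than that at the transition state of the trifluoromethyl member, 18%. How evenly do the two bonds change? Here, the synchronicity at the transition state of the trifluoromethyl member, 0.78, is smaller than that at the transition state of the propyl member, 0.90.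

The charges come next. Beginning with the atom that carries the varied group, the charge on C5 at the transition state of the trifluoromethyl member, 0.03 e, is more negative than that at the transition state of the propyl member, 0.10 e. Its neighbour, the atom that receives the methylene end, completes the view: the charge on N7 at the transition state of the propyl member, -0.32 e, is more negative than that at the transition state of the trifluoromethyl member, -0.26 e.

One question remains for this pair. Does the charge on N7 at the transition state go along with the barrier?

In this pair the lower barrier in electronic energy above the separated molecules at ωB97M-V/def2-TZVP//B3LYP-D3(BJ)/def2-SVP in the gas phase goes with the less negative charge on N7 at the transition state.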